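`CC(C)[C:9]#[N+:4][CH-:6][C:7](C#N)=[CH2:5]`

An isopropyl group sits on C9 and a cyano group sits on C7 in this step: `CC(C)[C:9]#[N+:4][CH-:6][C:7](C#N)=[CH2:5]>>CC(C)[C:9]1=[N:4][CH:6]=[C:7](C#N)[CH2:5]1`. The step drawn here, read from left to right, is a 1,5-electrocyclisation of a C-vinyl nitrile ylide.

The reactant is an open chain with two formal charges. C9 is triple-bonded to N4, which bears the plus charge, and N4 is bonded to C6, a carbon with one hydrogen and the minus charge. C6 is bonded to C7, and C7 is double-bonded to C5, a methylene end with two hydrogens. The two ends of this chain are C9 and C5, and the new bond C9-C5 forms between them. In the same step, C9-N4 drops to a double bond, C7-C5 drops to a single bond, and C6-C7 rises to a double bond. New in the product is a neutral ring of five atoms, in which C5 is a methylene joined to both C9 and C7, while N4 and C6 carry no formal charge.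

Gas phase, electronic energies, barriers from the reactant at its lowest located minimum; the geometries come from B3LYP-D3(BJ)/def2-SVP. This step's barrier reads 14.4 kcal/mol at B3LYP/def2-SVP and 12.8 kcal/mol at B3LYP-D3(BJ)/def2-SVP, a move by -1.6 kcal/mol. In its class 145 steps are computed alike, median move -1.1 kcal/mol; eight of ten of those steps lie between -2.5 kcal/mol and -0.3 kcal/mol: this step lies inside that span. In size the class's median move, -1.1 kcal/mol, stays under the allowance, so the allowance matters more; take what B3LYP/def2-SVP gives for the barrier of a next step computed alike, add the class's median, and the result estimates the B3LYP-D3(BJ)/def2-SVP barrier within an allowance of 1.4 kcal/mol: for eight of ten or more of the counted steps the allowance was enough. Left as it stands, this step's 14.4 kcal/mol at B3LYP/def2-SVP lies 1.6 kcal/mol from its barrier at B3LYP-D3(BJ)/def2-SVP; after the median is added the sum, 13.3 kcal/mol, stands 0.5 kcal/mol away, within the allowance. The 145 steps counted include this step.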